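For `COc1cccc([C@H:5]2[CH:3]=[CH:8][CH2:1][S@:6](=O)[O:4]2)c1>>COc1cccc(/[CH:5]=[CH:3]\[CH:8]=[CH2:1])c1.O=[S:6]=[O:4]`, the bonds to break are C1-S6 and C5-O4, and the bonds to make double are C1-C8, C3-C5 and O4-S6.

As drawn, from left to right, this step is a retro-hetero-Diels-Alder loss of sulfur dioxide from a sultine to a diene.

The reactant is a six-membered ring, read round as C5, C3, C8, C1, S6, O4 and back to C5. C3 and C8 carry the one carbon-carbon double bond of that ring. C1 is a methylene group between C8 and S6. S6 bears an exocyclic oxygen in addition to its ring neighbours C1 and O4, and O4 links S6 to C5. C5 bears one hydrogen and a phenyl ring with a methoxy group meta to C5. C5 and S6 are both drawn as stereocentres, and neither remains one in the products.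

Now the changes, bond by bond. C1-S6 breaks, and C1-C8 rises to a double bond. C5-O4 breaks, and C3-C5 rises to a double bond. C8-C3, the double bond of the reactant ring, drops to a single bond. O4-S6 rises to a double bond, which gives S6 two double bonds to oxygen. At the saddle point the reacting atoms C1, C8, C3, C5, O4 and S6 form a ring of six atoms, and the shape is endo.

New in the products are an open diene chain, with a methylene end at C1 and the methoxyphenyl ring on C5, drawn cis to C8 across C3-C5, and a separate molecule of sulfur dioxide.

Barriers from the reactant at its lowest located minimum, in electronic energy, in the gas phase, on geometries optimised at B3LYP-D3(BJ)/def2-SVP.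

At B3LYP-D3(BJ)/def2-SVP this step's barrier is 19.9 kcal/mol, at B3LYP-D3(BJ)/def2-TZVP 15.0 kcal/mol: a move by -4.9 kcal/mol.

Among the 82 steps of its class computed alike the median move is -4.6 kcal/mol; between -5.3 kcal/mol and -3.2 kcal/mol lie eight of ten: this step lies inside that span.

What to allow for on a next step of this class computed alike: 1.4 kcal/mol around the barrier at B3LYP-D3(BJ)/def2-SVP with the class's median added, as in eight of ten or more of these steps.

For this step the sum is 15.3 kcal/mol and the barrier at B3LYP-D3(BJ)/def2-TZVP 15.0 kcal/mol: 0.3 kcal/mol apart, within the allowance; without the median added the miss is 4.9 kcal/mol; this step is one of the 82 steps counted. B3LYP-D3(BJ)/def2-TZVP puts this step's barrier too low: on the same geometries ωB97M-V/def2-TZVP gives 25.6 kcal/mol.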